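Start with the drawing. `C[c:7]1[cH:3][cH:5][c:4](C)o1` is a five-membered ring with one oxygen, and the two carbons flanking that oxygen, C4 and C7, each carry a methyl group. C5 and C3 sit between them and carry only hydrogen. `[CH2:2]=[CH:9]C(N)=O` has two alkene carbons: C2 is a bare methylene end and C9 carries the amide group. C9 has to bond to C4, so the carbon with the amide group meets a carbon with a methyl group on it. C2 has to bond to C7, which carries the other methyl group.

Which bonds change? Two bonds form, C7-C2 and C4-C9. C3-C5 rises to a double bond. Each of C7-C3, C5-C4 and C2-C9 drops to a single bond. The oxygen ends up as a bridge between C4 and C7 in a bicyclic product.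

Both paths make and change exactly these bonds: `C[c:7]1o[c:4](C)[cH:5][cH:3]1.NC(=O)[CH:9]=[CH2:2]>>C[C@:7]12O[C@:4](C)([CH:5]=[CH:3]1)[C@@H:9](C(N)=O)[CH2:2]2` on the exo path and `C[c:7]1o[c:4](C)[cH:5][cH:3]1.NC(=O)[CH:9]=[CH2:2]>>C[C@@:7]12O[C@@:4](C)([CH:5]=[CH:3]1)[C@@H:9](C(N)=O)[CH2:2]2` on the endo path. They part by name, exo against endo, and by the product, `C[C@@]12C=C[C@@](C)(O1)[C@@H](C(N)=O)C2` for exo and `C[C@]12C=C[C@](C)(O1)[C@@H](C(N)=O)C2` for endo.

What would one expect from the structures alone? The forecaster thought that the methyl groups on C4 and C7 would get in the way of the amide group on the endo path. It reasoned that the exo path would keep the amide group clear of them. It judged that a stabilising contact between the amide carbonyl and C5 and C3 on the endo path would be too small to make up for this. The forecaster expected that the exo path would have the lower barrier, and that the gap between the two would be slight.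

Energies are given in electronic energy at ωB97M-V/def2-TZVP//B3LYP-D3(BJ)/def2-SVP in the gas phase, unless something else is named, and a barrier is counted from the separated molecules. The blind forecast that the exo path would have the lower barrier does not hold: the barrier in electronic energy above the separated molecules at ωB97M-V/def2-TZVP//B3LYP-D3(BJ)/def2-SVP in the gas phase on the exo path, 17.7 kcal/mol, is higher than that on the endo path, 16.5 kcal/mol. On the size of the gap, the blind forecast of 0.8 kcal/mol for the gap by which the exo path would lie below the other, both barriers taken in electronic energy above the separated molecules at ωB97M-V/def2-TZVP//B3LYP-D3(BJ)/def2-SVP in the gas phase, came out 2.0 kcal/mol too large.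

Now the two paths as the calculation has them. The endo path is favoured over the exo path, of the paths computed, and the barrier in electronic energy above the separated molecules at ωB97M-V/def2-TZVP//B3LYP-D3(BJ)/def2-SVP in the gas phase of the exo path lies 1.2 kcal/mol above that of the endo path.

Next come the transition states themselves. At each one the reacting atoms form a ring of six atoms, and in each the amide carbonyl is s-cis to the reacting C2-C9 double bond. By bond order is meant the Wiberg bond order in the IAO basis, by charge the IAO charge, at B3LYP-D3(BJ)/def2-SVP. The transition state is central in both paths. Of the two new bonds, at the endo transition state, C7-C2 is further along than C4-C9, and at the exo transition state, C4-C9 is less advanced than C7-C2. Setting the two saddle points next to each other, the two paths are about the same in the mean share of their change in bond order that the two forming bonds have made, the charge on C7, the charge on C4, the charge on C2, the charge on C9 and the synchronicity, all at the transition state.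

The two products are the next thing to put side by side. The reaction energy in electronic energy between the separate, relaxed molecules of the two sides at ωB97M-V/def2-TZVP//B3LYP-D3(BJ)/def2-SVP in the gas phase on the endo path, -15.1 kcal/mol, is higher than that on the exo path, -17.0 kcal/mol.

One more look at the barriers, for the level that produced the geometries: the barrier in electronic energy above the separated molecules at B3LYP-D3(BJ)/def2-SVP in the gas phase on the endo path, 12.9 kcal/mol, is lower than that on the exo path, 14.2 kcal/mol.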